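On both sides of this step the atoms and their bonds stay the same, and the drawing serves for start and end alike: `C[S:1][c:10]1nn[c:5]([CH2:3]CCCCO)[n:4]1-[c:2]1[c:9](cc(Cl)c[cH:6]1)[Cl:7]`. No bond forms or breaks: this is a rotation around the bond linking two aromatic rings, by way of the flat form. The moving part is N4-C2, the single bond from the triazole nitrogen to the dichlorophenyl ring, while the hydroxypentyl chain and the methylthio group ride along on the triazole. Next to the axis, C5 bears a methylene carbon, C10 bears a sulfur substituent, C6 bears a hydrogen and C9 bears a chlorine. Energies and coordinates stem from OrbMol v2, a neural network potential. At the top of the barrier C10 faces C6 and C5 faces C9.

The forecaster saw substituents on both flanks of N4 and a chlorine on the aryl ring, and judged that the rings would sit close to perpendicular, with weak conjugation across the bond unable to compete with those clashes. The hydrogen on C6 offered some relief, so the forecast stopped a little short of a true perpendicular. In the flat form, the alkyl carbon on C5 against the chlorine on C9 looked like the worst contact, severe but eased because the triazole splays its substituents outward. The other edge seemed milder, with the sulfur on C10 facing H6, its methyl free to swing toward the ring nitrogen and its long bond tolerant of the contact. At the flat top, the forecaster pictured the exocyclic angles opening, N4-C2 stretching, the chlorine bending out of plane and H3 turning toward the chlorine with the chain pointing away, all of which seemed to cut the cost noticeably. The forecaster therefore likened the system to a heavily ortho-substituted biaryl softened by the geometry of the triazole, and committed to a figure on that basis, judging that any reach of the chain's hydroxyl toward a ring nitrogen would change it little.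

Here is what the run gave. The potential mimics ωB97M-V/def2-TZVPD. In the starting form the twist of one ring against the other is about 80°, at the top of the barrier 3°, in the final form about 80°. The forecast of 80° for the twist at the start met the computed value. At the top of the barrier the dihedral angle C10-N4-C2-C9 comes to 180°. At the top of the barrier N4-C2 stands at 1.45 Å; it is 1.42 Å in the starting form and 1.42 Å in the final form. The angle N4-C2-C6 goes from 120° in the starting form to 117° at the top of the barrier and to 120° in the final form. At the top of the barrier, where C10 meets C6, S1···H6 is down to 2.10 Å. On the edge where C5 faces C9, the closest contact at the top of the barrier is H3···Cl7 at 2.54 Å. Gas-phase electronic energy is meant, measured from the first minimum. The turn costs a 29.4 kcal/mol barrier. The barrier rests on one initial conformer. The guess for the barrier, 17.0 kcal/mol, was 12.4 kcal/mol too low. End minus start is 0.3 kcal/mol, too little to call one the lower. Only this passage was computed, not the one that brings C10 past C9.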